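Question: for the step `O=[S:6](c1ncco1)c1ncco1.C[C:1](=[O:4])[O:5][OH:3]>>O=[S:6](c1ncco1)(c1ncco1)=[O:3].C[C:1]([OH:4])=[O:5]`, what do the bonds to be made, S6-O3 and H3-O4, and the bonds to be broken, O3-H3 and O3-O5, connect, and what barrier does the step carry?

The step drawn here, read from left to right, is an oxidation of a sulfoxide to a sulfone by a peracid. The barrier is computed for the neutral sulfoxide and the neutral peracid in the gas phase, so it gives no rate, and this step alone does not show how a sulfoxide compares with its sulfide.

The sulfoxide `O=[S:6](c1ncco1)c1ncco1` has a sulfur, S6, that bears one oxygen and two oxazole rings. Each oxazole ring has five members, among them one nitrogen and one oxygen, and it is joined to S6 through the carbon that stands between those two ring atoms. The peracid `C[C:1](=[O:4])[O:5][OH:3]` carries a methyl group on C1. C1 also holds O4 by a double bond and O5 by a single bond, O5 is linked to O3, and O3 bears H3.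

At the sulfur, S6-O3 forms and O3-O5 breaks, with O3 passing from O5 to S6. O3-H3 breaks and H3-O4 forms, with H3 passing from O3 to the carbonyl oxygen O4. At the carbon, C1-O4 drops to a single bond and O5-C1 rises to a double bond. New in the sulfone `O=[S:6](=[O:3])(c1ncco1)c1ncco1` is the second oxygen on S6. New in the carboxylic acid `C[C:1](=[O:5])[OH:4]` is the hydroxyl group on C1, made of O4 and H3, with O5 as its carbonyl oxygen.

Gas phase, electronic energies, barriers from the separated molecules; the geometries come from B3LYP-D3(BJ)/def2-SVP. The barrier of this step: 13.6 kcal/mol at B3LYP-D3(BJ)/def2-SVP; 15.0 kcal/mol at B3LYP-D3(BJ)/def2-TZVP; the move, +1.4 kcal/mol. Among the 44 steps of its class computed alike the median move is +1.0 kcal/mol; between +0.3 kcal/mol and +1.9 kcal/mol lie eight of ten: this step lies inside that span. Take the barrier at B3LYP-D3(BJ)/def2-SVP of a next step computed alike and add the median of its class; the barrier at B3LYP-D3(BJ)/def2-TZVP should lie within 0.9 kcal/mol of that: eight of ten or more of the counted steps lay inside. This step's own barriers, 13.6 kcal/mol at B3LYP-D3(BJ)/def2-SVP and 15.0 kcal/mol at B3LYP-D3(BJ)/def2-TZVP, differ by 1.4 kcal/mol; with the median added the sum reads 14.6 kcal/mol and misses by 0.4 kcal/mol: within the allowance. None of the 44 steps counted is this step.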